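`[CH2:6]=[O+:1][O-:4].CS[C:2](C)=[CH2:8]`

Start with what you can read off the drawing. C2 carries a methyl group and a methylthio group, and its double bond runs to C8, a methylene end. In the other partner C6 is also a methylene end, double-bonded to O1, which bears the positive formal charge, and O1 is singly bonded to O4, which bears the negative one. Write the step out and keep the labels in view: `[CH2:6]=[O+:1][O-:4].CS[C:2](C)=[CH2:8]>>CS[C@@:2]1(C)[CH2:6][O:1][O:4][CH2:8]1`. As drawn, from left to right, this step is a 1,3-dipolar cycloaddition of a carbonyl oxide to an alkene.

Now read the bonds off those two sides. Two bonds form, C6-C2 and O4-C8. C6-O1 drops to a single bond, and C2-C8 drops to a single bond as well. The product as drawn holds a five-membered ring with two adjacent oxygens and no formal charge. Walk round that ring and you meet C2, C6, O1, O4 and C8 in turn, with C8 joined back to C2. C2 ends up with four single bonds: to its methyl group, to the sulfur, to C8 and to C6.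

The drawing tells you which atoms are joined at each end, and it leaves the energies along the path open. You need two conventions for those numbers. Unless something else is named, an energy here is an electronic energy at B3LYP-D3(BJ)/def2-SVP in the gas phase, and a barrier is counted from the complex of the two partners. By bond order is meant the Wiberg bond order in the IAO basis, by charge the IAO charge.

Where on the path does the transition state lie? The transition state comes at 37% of the stretch of the path in which the bonds change. Look at the two forming bonds, C6-C2 and O4-C8: at 37% of the stretch of the path in which the bonds change the electronic energy at B3LYP-D3(BJ)/def2-SVP in the gas phase is 8.4 kcal/mol above the complex of the two partners, with C6-C2 at 2.35 Å (bond order 0.26), O4-C8 at 2.28 Å (0.25). How far have the bond changes come at the transition state? Judged by how far the bond changes have come at the transition state, 26% on average (under 40% early, over 60% late), the transition state is early; the per cent of the stretch says where it lies on the way, which is another measure. How high is the barrier? In the calculation it comes to an 8.4 kcal/mol barrier in electronic energy above the complex of the two partners at B3LYP-D3(BJ)/def2-SVP in the gas phase, beside a 9.3 kcal/mol barrier in electronic energy above the complex of the two partners at ωB97M-V/def2-TZVP//B3LYP-D3(BJ)/def2-SVP in the gas phase.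

Keep your eye on C6-C2 and O4-C8 and move on along the path: at 74% of the stretch of the path in which the bonds change the electronic energy at B3LYP-D3(BJ)/def2-SVP in the gas phase is 11.3 kcal/mol below the complex of the two partners, with C6-C2 at 1.88 Å (bond order 0.76), O4-C8 at 1.89 Å (0.72). At 74% of that stretch the path is not yet at its end: the energy there lies 40.5 kcal/mol above the minimum at the product end of the path. The calculation gives a reaction energy of -51.8 kcal/mol in electronic energy between the minima at the two ends of the path at B3LYP-D3(BJ)/def2-SVP in the gas phase.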